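Start with what sits where in `C[Si](C)(C)/[C:2]([CH3:3])=[CH:4]/[CH:7]=[CH:10]\[CH:9]=[CH:1]\Cl`. C2 carries the trimethylsilyl group and the methyl carbon C3, and a double bond joins C2 to C4. From C4 the chain runs on to C7, which is double-bonded to C10, then to C9, which is double-bonded to C1, and C1 carries the chlorine. So the silyl group stands right next to the methyl group that gives up a hydrogen, and the chlorine stands on the other terminal carbon of the same chain. Three double bonds alternate with single bonds along that chain.

H3 is the methyl hydrogen that moves in both paths, and H3-C3 breaks in both. The fork is where H3 lands. One branch is the one-five hydrogen shift to EZ-triene: `C[Si](C)(C)/[C:2]([CH3:3])=[CH:4]/[CH:7]=[CH:10]\C=C\Cl>>C[Si](C)(C)[C:2](=[CH2:3])/[CH:4]=[CH:7]\[CH2:10]/C=C/Cl`. Here H3 lands on C10 and H3-C10 forms. C3-C2 and C4-C7 each rise to a double bond, while C2-C4 and C7-C10 each drop to a single bond. In `[CH2:3]=[C:2](/[CH:4]=[CH:7]\[CH2:10]/C=C/Cl)[Si](C)(C)C`, C10 is a saturated carbon and the chlorine-bearing double bond is left as drawn.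

The other branch is the one-seven hydrogen shift to ZZ-triene: `C[Si](C)(C)/[C:2]([CH3:3])=[CH:4]/[CH:7]=[CH:10]\[CH:9]=[CH:1]\Cl>>C[Si](C)(C)[C:2](=[CH2:3])/[CH:4]=[CH:7]\[CH:10]=[CH:9]/[CH2:1]Cl`. Here H3 lands on C1, the carbon with the chlorine, and H3-C1 forms. C3-C2, C4-C7 and C10-C9 each rise to a double bond, while C2-C4, C7-C10 and C9-C1 each drop to a single bond. In `[CH2:3]=[C:2](/[CH:4]=[CH:7]\[CH:10]=[CH:9]/[CH2:1]Cl)[Si](C)(C)C` the three double bonds still alternate along the chain, and C1 has become part of a chloromethyl group.

The forecaster pictured a compressed transition state for the one-five shift. It thought that this shift would disrupt more of the conjugation at once. The forecaster reasoned that the cis C7-C10 bond would let the chain coil and bring the methyl hydrogen over C1. It argued that the one-seven product would keep a conjugated triene. The forecaster expected that the one-seven shift would have the lower barrier, and it guessed a definite size for the gap between the two barriers.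

Energies are given in electronic energy at ωB97M-V/def2-TZVP//B3LYP-D3(BJ)/def2-SVP in the gas phase, unless something else is named, and a barrier is counted from the reactant at its lowest located minimum. The blind forecast that the one-seven hydrogen shift to ZZ-triene path would have the lower barrier holds: the barrier in electronic energy above the reactant at its lowest located minimum at ωB97M-V/def2-TZVP//B3LYP-D3(BJ)/def2-SVP in the gas phase on the one-seven hydrogen shift to ZZ-triene path, 29.8 kcal/mol, is lower than that on the one-five hydrogen shift to EZ-triene path, 42.7 kcal/mol. On the size of the gap, the blind forecast of 7.0 kcal/mol for the gap by which the one-seven hydrogen shift to ZZ-triene path would lie below the other, both barriers taken in electronic energy above the reactant at its lowest located minimum at ωB97M-V/def2-TZVP//B3LYP-D3(BJ)/def2-SVP in the gas phase, came out 5.9 kcal/mol too small.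

Now to the saddle points, one at a time. Bond orders are Wiberg bond orders in the IAO basis, at B3LYP-D3(BJ)/def2-SVP. On the one-five side, H3-C10 at the transition state of the one-five hydrogen shift to EZ-triene path, 1.46 Å, is longer than H3-C3, 1.42 Å. For the two bonds that carry the hydrogen, H3-C10 stands at 47% of its change in bond order at the transition state of the one-five hydrogen shift to EZ-triene path, and H3-C3 stands at 51% of its change in bond order. H3-C3 and H3-C10 are about equally far along at the transition state of the one-five hydrogen shift to EZ-triene path.

What about the one-seven saddle point? The optimised structure has 1.35 Å for H3-C1 and 1.37 Å for H3-C3 at the transition state of the one-seven hydrogen shift to ZZ-triene path. In bond-order terms, H3-C1 stands at 50% of its change in bond order, and H3-C3 stands at 53% of its change in bond order. At the transition state of the one-seven hydrogen shift to ZZ-triene path, H3-C3 and H3-C1 are about equally far along.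

With both saddle points in hand, the verdict comes next: the one-seven hydrogen shift to ZZ-triene path is favoured over the one-five hydrogen shift to EZ-triene path, of the paths computed. In numbers, the barrier in electronic energy above the reactant at its lowest located minimum at ωB97M-V/def2-TZVP//B3LYP-D3(BJ)/def2-SVP in the gas phase of the one-five hydrogen shift to EZ-triene path lies 12.9 kcal/mol above that of the one-seven hydrogen shift to ZZ-triene path.

Where do the two transition states differ? The bond that both paths break is the one to compare directly. For that bond, H3-C3 at the transition state of the one-five hydrogen shift to EZ-triene path, 1.42 Å, is longer than that bond at the transition state of the one-seven hydrogen shift to ZZ-triene path, 1.37 Å. Its bond-order progress is the next thing to check, and here the share of its change in bond order that H3-C3 has made at the transition state of the one-seven hydrogen shift to ZZ-triene path, 53%, and that at the transition state of the one-five hydrogen shift to EZ-triene path, 51%, are about the same. As for position on the path, the transition state is central in both paths.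

The two products are different molecules as drawn, with the saturated carbon at C10 in one and at C1 in the other. On that product side, the reaction energy in electronic energy between the separate, relaxed molecules of the two sides at ωB97M-V/def2-TZVP//B3LYP-D3(BJ)/def2-SVP in the gas phase on the one-five hydrogen shift to EZ-triene path, 6.1 kcal/mol, is higher than that on the one-seven hydrogen shift to ZZ-triene path, 3.9 kcal/mol.

One more pair to keep in these notes comes from the geometry's own functional: the barrier in electronic energy above the reactant at its lowest located minimum at B3LYP-D3(BJ)/def2-SVP in the gas phase on the one-five hydrogen shift to EZ-triene path, 41.1 kcal/mol, is higher than that on the one-seven hydrogen shift to ZZ-triene path, 24.1 kcal/mol.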